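I start with the bonds in `CCCc1cc(C)[n:5][c:9]([N:7]=[N+:2]=[N-:6])c1>>CCCc1cc(C)[n:5]2[c:9](c1)[n:7][n:2][n:6]2`. N5-N6 has to be made. As drawn, nothing has to break. I read the left side now. A six-membered ring holds N5 and C9 side by side. C9 carries a chain of three nitrogens: N7, then N2, then N6. N2 bears the positive formal charge and the end atom N6 the negative one. On the right side, N6 is bonded to the ring nitrogen N5. I count the new ring: N5, C9, N7, N2, N6. That makes five atoms, and two of them belong to the old ring as well. As drawn, from left to right, this step is an azide-tetrazole ring closure.

The saddle point and the minima on both sides were optimised at B3LYP-D3(BJ)/def2-SVP. Every other level I use is a single point on those geometries. How high is the barrier to making N5-N6? What reaction energy comes with it? How far does each number differ from level to level?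

I fix the convention now. Unless something else is named, an energy here is an electronic energy at B3LYP-D3(BJ)/def2-SVP in the gas phase and a barrier is counted from the reactant at its lowest located minimum. The calculation gives a barrier of 19.6 kcal/mol above the reactant at its lowest located minimum, in electronic energy at B3LYP-D3(BJ)/def2-SVP in the gas phase. For the product I note a reaction energy of -1.0 kcal/mol between the reactant and the product, each at its lowest located minimum, in electronic energy at B3LYP-D3(BJ)/def2-SVP in the gas phase.

I take one basis set after the other. I stay with the same functional and turn to B3LYP-D3(BJ)/def2-TZVP. This single point yields a barrier of 19.6 kcal/mol above the reactant at its lowest located minimum, in electronic energy at B3LYP-D3(BJ)/def2-TZVP//B3LYP-D3(BJ)/def2-SVP in the gas phase. Going from B3LYP-D3(BJ)/def2-SVP to B3LYP-D3(BJ)/def2-TZVP//B3LYP-D3(BJ)/def2-SVP, in electronic energy in the gas phase, moves the barrier, counted from the reactant at its lowest located minimum, by 0.0 kcal/mol: the two values count as about the same. For the product I write down a reaction energy of -0.5 kcal/mol between the reactant and the product, each at its lowest located minimum, in electronic energy at B3LYP-D3(BJ)/def2-TZVP//B3LYP-D3(BJ)/def2-SVP in the gas phase.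

Now another functional, with its own basis set: M06-2X/6-311+G(d,p). I stay on the same geometries. That single point delivers a barrier of 21.8 kcal/mol above the reactant at its lowest located minimum, in electronic energy at M06-2X/6-311+G(d,p)//B3LYP-D3(BJ)/def2-SVP in the gas phase. Going from B3LYP-D3(BJ)/def2-SVP to M06-2X/6-311+G(d,p)//B3LYP-D3(BJ)/def2-SVP, in electronic energy in the gas phase, raises the barrier, counted from the reactant at its lowest located minimum, by 2.2 kcal/mol. The product end of the step comes with a reaction energy of -4.7 kcal/mol between the reactant and the product, each at its lowest located minimum, in electronic energy at M06-2X/6-311+G(d,p)//B3LYP-D3(BJ)/def2-SVP in the gas phase.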